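The bonds to be made and broken can all be read from this drawing: `COC[C@:3]1([Cl:6])[N:1]=[N:4]1>>COC[C:3][Cl:6].[N:1]#[N:4]`. The step drawn here, read from left to right, is a loss of dinitrogen from a diazirine to a carbene. On the left stands one molecule built around a three-membered ring of C3, N1 and N4. Inside that ring N1 and N4 are joined by a double bond, and each of the two nitrogens is also bonded to C3 and carries no other group. C3 is the one carbon of the ring and it has four bonds: to N1, to N4, to the chlorine Cl6, and to the methylene carbon of a methoxymethyl side chain. That side chain is an open run of a methylene, an ether oxygen and a methyl group. None of its atoms bears a label, and its bonds are the same on both sides of the arrow.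

Two bonds must break: C3-N1 and C3-N4. Both are ring bonds and both end at C3, so the ring opens at its carbon and is gone from the products. No bond forms between atoms that were apart. The link between N1 and N4 stays, and those two atoms leave as a separate small molecule, `[N:1]#[N:4]`, with N1-N4 drawn as a triple bond. The C3-Cl6 link is drawn as a single line on both sides. In `COC[C:3][Cl:6]`, C3 has two bonds, one to Cl6 and one to the methylene carbon of the side chain, and it is the carbene centre.

Counted from the reactant at its lowest located minimum: electronic energies, gas phase, geometries from B3LYP-D3(BJ)/def2-SVP throughout. This step's barrier reads 36.0 kcal/mol at M06-2X/def2-TZVP and 33.6 kcal/mol at ωB97M-V/def2-TZVP, a move by -2.4 kcal/mol. Among the 56 steps of its class computed alike the median move is -2.1 kcal/mol; between -2.4 kcal/mol and -1.8 kcal/mol lie eight of ten: this step lies at the lower edge of that span. For a next step of this class computed alike: add the class's median to the barrier at M06-2X/def2-TZVP and allow for 0.3 kcal/mol: in eight of ten or more of these steps the sum lay that near the barrier at ωB97M-V/def2-TZVP. This step's own sum, 33.9 kcal/mol, misses its barrier at ωB97M-V/def2-TZVP by 0.3 kcal/mol: within the allowance; with nothing added the two barriers lie 2.4 kcal/mol apart; this step is itself among the 56 steps counted.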